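In the ylide `C/[N+:4]([CH2-:8])=[CH:9]\C#N` the nitrogen N4 carries a methyl group and stands between two carbon ends. C8 is a bare methylene end with the formal negative charge, and C9 bears a cyano group. In the alkyne `C[C:5]#[C:1]Br` C5 bears a methyl group and C1 bears the bromine atom.

What has to happen? C9-C1 forms and C8-C5 forms, the triple bond C1-C5 drops to a double bond, and the double bond N4-C9 drops to a single bond. The product `CC1=C(Br)[C@@H](C#N)N(C)C1` is a five-membered ring that holds the nitrogen and one double bond.

How high would the climb be, judged from the structures alone? The forecaster reasoned that ylides of this kind are high in energy and should meet a multiple bond with a small frontier gap. It reasoned that the cyano group would steady the dipole and add only slightly to the climb. The forecaster judged the bromoalkyne to be a middling reaction partner, so it expected a barrier somewhat above the lowest range.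

And the energy released? The forecaster reasoned that two strong carbon-carbon bonds would be paid for with one pi bond of the alkyne and the delocalisation of the ylide. It expected an alkyne to release more than an alkene would, and it thought that losing part of the cyano group's steadying of the ylide would trim the release.

A convention is needed at this point: what follows is electronic energy at ωB97M-V/def2-TZVP on geometries from B3LYP-D3(BJ)/def2-SVP in the gas phase wherever nothing else is named, with each barrier counted from the separated molecules. For the saddle point the calculation finds a 4.2 kcal/mol barrier in electronic energy above the separated molecules at ωB97M-V/def2-TZVP//B3LYP-D3(BJ)/def2-SVP in the gas phase. The blind forecast of 13.0 kcal/mol for the barrier in electronic energy above the separated molecules at ωB97M-V/def2-TZVP//B3LYP-D3(BJ)/def2-SVP in the gas phase was 8.8 kcal/mol too high.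

The ring closure comes with a -82.7 kcal/mol reaction energy in electronic energy between the separate, relaxed molecules of the two sides at ωB97M-V/def2-TZVP//B3LYP-D3(BJ)/def2-SVP in the gas phase. On that quantity, the blind forecast of -58.0 kcal/mol for the reaction energy in electronic energy between the separate, relaxed molecules of the two sides at ωB97M-V/def2-TZVP//B3LYP-D3(BJ)/def2-SVP in the gas phase was 24.7 kcal/mol too high.

From where else can the count start? The two partners form a complex on the way to the saddle point, and from there the same saddle point stands as an 8.2 kcal/mol barrier in electronic energy above the complex of the two partners at ωB97M-V/def2-TZVP//B3LYP-D3(BJ)/def2-SVP in the gas phase. At the geometry's own level, counted from the complex of the two partners the barrier in electronic energy at B3LYP-D3(BJ)/def2-SVP in the gas phase is 5.2 kcal/mol higher than counted from the separated molecules. One caution: in a basis of this size each partner borrows the other's basis functions once the two are close, which lowers the complex and the transition state by a few kcal/mol against the separated molecules (basis-set superposition).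

What do other levels say of the same geometries? Set side by side, keeping the structures of the saddle point and of the minima on both sides as B3LYP-D3(BJ)/def2-SVP gave them, the barrier in electronic energy above the separated molecules in the gas phase is 1.6 kcal/mol at B3LYP-D3(BJ)/def2-SVP, 3.8 kcal/mol at B3LYP-D3(BJ)/def2-TZVP, 1.2 kcal/mol at PBE0-D3(BJ)/def2-SVP, 4.1 kcal/mol at ωB97X-D/def2-SVP and 4.2 kcal/mol at ωB97M-V/def2-TZVP. For the basis set alone, going from B3LYP-D3(BJ)/def2-SVP to B3LYP-D3(BJ)/def2-TZVP//B3LYP-D3(BJ)/def2-SVP, in electronic energy in the gas phase, raises the barrier, counted from the separated molecules, by 2.1 kcal/mol. With another functional, going from B3LYP-D3(BJ)/def2-SVP to PBE0-D3(BJ)/def2-SVP//B3LYP-D3(BJ)/def2-SVP, in electronic energy in the gas phase, moves the barrier, counted from the separated molecules, by 0.4 kcal/mol, which counts as about the same. Finally, going from B3LYP-D3(BJ)/def2-SVP to ωB97X-D/def2-SVP//B3LYP-D3(BJ)/def2-SVP, in electronic energy in the gas phase, raises the barrier, counted from the separated molecules, by 2.5 kcal/mol.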